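How do I read this step from its structures, and what do I allow for its barrier on a next step of the same kind? Here is the step as drawn: `C/[C:3](=[CH:7]/[C:1](C1OCCO1)=[O:4])[O:8][SiH:6](C)C>>C[C:3](/[CH:7]=[C:1](/C1OCCO1)[O:4][SiH:6](C)C)=[O:8]`. As drawn, from left to right, this step is a 1,5-shift of a silyl group between the two oxygens of a silyl enol ether of a 1,3-dicarbonyl compound.

Start at the silicon. Si6 carries one hydrogen and two methyl groups, and its fourth bond in the reactant is to O8. O8 sits on C3, and C3 also bears a methyl group and a double bond to C7. C7 bears one hydrogen and is joined to C1. C1 is a carbonyl carbon: it holds O4 by a double bond, and its remaining substituent is a ring, attached through the ring carbon that stands between the two ring oxygens. That ring has five atoms, three carbons and two oxygens, and none of its bonds changes in this step. The chain O8, C3, C7, C1, O4 has five atoms, with Si6 on its O8 end.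

Now the bonds. The O8-Si6 bond breaks and the O4-Si6 bond forms, which passes the silicon, with its hydrogen and both methyl groups, from one oxygen to the other. Along the chain, C3-O8 rises to a double bond, C7-C3 drops to a single bond, C1-C7 rises to a double bond, and O4-C1 drops to a single bond. In the product, C3 bears a carbonyl oxygen beside its methyl group, and C1 bears the silylated oxygen beside the ring.

Counted from the reactant at its lowest located minimum: electronic energies, gas phase, geometries from B3LYP-D3(BJ)/def2-SVP throughout. The barrier of this step: 7.1 kcal/mol at M06-2X/def2-TZVP; 5.6 kcal/mol at ωB97M-V/def2-TZVP; the move, -1.5 kcal/mol. Of its class 96 steps are computed alike: for them that move has a median of -1.3 kcal/mol, and eight of ten lie between -1.8 kcal/mol and -0.6 kcal/mol: this step lies inside that span. The barrier at M06-2X/def2-TZVP with the class's median added came within 0.7 kcal/mol of the barrier at ωB97M-V/def2-TZVP in eight of ten or more of these steps: allow for as much on a next step of the class. For this step the sum is 5.8 kcal/mol and the barrier at ωB97M-V/def2-TZVP 5.6 kcal/mol: 0.2 kcal/mol apart, within the allowance; without the median added the miss is 1.5 kcal/mol; this step is not among the 96 steps counted.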